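In `ON=C1C[O:4][CH2:6]1>>[H][H].O/N=C1/C[O+:4]=[C-:6]1`, the bonds C6-H6a and C6-H6b break. The new bond is H6a-H6b, which forms in the same step. By its class are meant the steps of two public data sets, computed anew, that share its pattern of bonds formed, broken and changed in order between the same elements. The reactant, `ON=C1C[O:4][CH2:6]1`, is an oxetane: a four-membered ring of three carbons and the oxygen O4. One ring carbon carries an oxime group, with a double bond from that carbon to a nitrogen outside the ring, and the nitrogen bears a hydroxyl group. The ring oxygen O4 stands between two methylene carbons and has two single bonds, one to C6 and one to the other methylene carbon; it carries no hydrogen and no formal charge in the reactant. C6 has four single bonds: to O4, to the oxime carbon, and to the hydrogens H6a and H6b. Both hydrogens that leave therefore stand on one carbon, and the other methylene group of the ring keeps its two hydrogens as drawn. H6a and H6b depart as a molecule of their own, `[H][H]`. In the other product, `O/N=C1\[C-:6]=[O+:4]C1`, C6 bears no hydrogen and O4-C6 rises to a double bond; the drawing places a formal positive charge on O4 and a formal negative charge on C6, and each side of the reaction is neutral overall. At the saddle point, three of the four named atoms, C6, H6a and H6b, form a ring, and O4-C6 lies outside it. The geometries come from B3LYP-D3(BJ)/def2-SVP; the barriers, electronic energies in the gas phase, count from the minimum at the reactant end of the path. From M06-2X/def2-TZVP to ωB97M-V/def2-TZVP this step's barrier goes from 94.9 kcal/mol to 92.2 kcal/mol: by -2.7 kcal/mol. Eight of ten of the 75 steps of its class computed alike show a move between -3.0 kcal/mol and -2.5 kcal/mol, with a median of -2.8 kcal/mol: this step lies inside that span. The barrier at M06-2X/def2-TZVP with the class's median added came within 0.3 kcal/mol of the barrier at ωB97M-V/def2-TZVP in eight of ten or more of these steps: allow for as much on a next step of the class. On this step itself 94.9 kcal/mol with the median added gives 92.1 kcal/mol, 0.1 kcal/mol from the 92.2 kcal/mol at ωB97M-V/def2-TZVP: within that allowance; taken as it is, the barrier at M06-2X/def2-TZVP misses that at ωB97M-V/def2-TZVP by 2.7 kcal/mol; this step is one of the 75 steps counted.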